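Two drawings for you today: `[H]/[N:3]=[CH:4]/C.O=[C:1](OO)[CH3:8]>>C[CH:4]([NH:3][C:1](=O)OO)[CH3:8]` is the first reaction, and `C[CH3:9].N[C:10](O)=[O:7]>>C[CH2:9][C:10](N)(O)[OH:7]` is the second reaction. Keep both in view, and we will take them one at a time.

Start with the first reaction. What goes in? An imine, `[H]/[N:3]=[CH:4]/C`, meets peracetic acid, `O=[C:1](OO)[CH3:8]`. In the imine, N3 carries a hydrogen and is joined by a double bond to C4, and C4 bears a hydrogen and a methyl group. In the acid, C1 is the carbonyl carbon: it holds the doubly bonded oxygen, a peroxy arm of two oxygens ending in a hydrogen, and a methyl group whose carbon is C8.

Now follow that methyl group. The C8-C1 bond breaks, and C8 travels over to the imine carbon, where the C4-C8 bond forms. The N3-C1 bond forms in the same step, and C4-N3 drops to a single bond. What stands at the end is `CC(C)NC(=O)OO`.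

Check the atoms one by one, and you will see how the drawing balances. C1 keeps its doubly bonded oxygen and its peroxy arm, and it swaps C8 for N3. C4 keeps its methyl group and its hydrogen, and it takes C8 in the place of its second bond to N3. N3 keeps its hydrogen, and it takes C1 in the place of that same bond. You now have a nitrogen with a carbonyl group on one side and, on the other, a carbon bearing two methyl groups. The atoms C4, N3, C1 and C8 make up the ring of four atoms at the transition state.

All barriers here stand at ωB97M-V/def2-TZVP on geometries from B3LYP-D3(BJ)/def2-SVP in the gas phase; each barrier is counted from the separated molecules. A frequency calculation at B3LYP-D3(BJ)/def2-SVP gives the zero-point and thermal terms; the temperature is 298.15 K. From electronic energy to free energy, the first reaction's barrier in kcal/mol reads 79.7 (electronic energy), 80.3 (zero-point energy added), 79.3 (enthalpy), 93.6 (free energy, harmonic, 1 atm), 91.5 (free energy, low modes after Grimme, 1 M).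

Turn now to the second reaction. Ethane, `C[CH3:9]`, brings carbon-carbon and carbon-hydrogen bonds and no functional group at all. Its partner is carbamic acid, `N[C:10](O)=[O:7]`, with an amino group, a hydroxyl group and a doubly bonded oxygen on one carbon. That carbon is C10, and the doubly bonded oxygen is O7. On the ethane side, C9 is the carbon that holds the hydrogen H9.

Here it is a hydrogen that travels. The C9-H9 bond breaks, and H9 goes over to the carbonyl oxygen, where the H9-O7 bond forms. The C9-C10 bond forms in the same step, and C10-O7 drops to a single bond. At the end stands `CCC(N)(O)O`.

Go through the atoms again. C9 keeps its methyl group and its other two hydrogens, and it takes C10 in the place of H9. C10 keeps the amino group and the hydroxyl group, and it takes C9 in the place of its second bond to O7. O7 takes H9 and has become a hydroxyl group. You now have one carbon carrying an ethyl group, an amino group and two hydroxyl groups. The atoms C9, H9, O7 and C10 make up the ring of four atoms at the transition state.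

The barrier of the second reaction, kind by kind, in kcal/mol: 83.4 (electronic energy), 81.1 (with zero-point energy), 80.4 (enthalpy), 91.2 (free energy, harmonic, 1 atm), 89.7 (free energy, low modes after Grimme, 1 M). At 298.15 K a move of the standard state from 1 atm to 1 M takes 1.9 kcal/mol (RT ln 24.46) off both free-energy barriers: two molecules become one saddle point in each reaction. Apart from the standard state, the last step moves the first reaction's barrier by -0.2 and the second's by +0.4 kcal/mol: the low modes' treatment after Grimme.

Now lay the drawings next to each other. Each has two bonds that form and one that breaks, each opens a double bond to a single bond, and in each every atom that goes in stands in the product. Where do the bonds to hydrogen sit? In the first reaction the hydrogens on the imine and on the peroxy arm stay where they are drawn, and a methyl group is what travels. In the second reaction a hydrogen travels, and the ethyl group ends on the carbonyl carbon. The double bond that opens also differs: in the first reaction it belongs to the imine and the carbonyl group survives into the product, while in the second reaction it is the carbonyl group itself.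

Side by side, in the second reaction a hydrogen is among the atoms whose bonds form or break, in the first reaction none is; both start from two molecules and end as one; the two are paired because their electronic barriers lie within 5.0 kcal/mol, their heavy atoms within three, they share no molecule and are not of one class. The second reaction's barrier is the higher by 3.7 kcal/mol in electronic energy and the lower by 1.8 kcal/mol in free energy (low modes after Grimme, 1 M): the two have changed places. Zero-point energy gives +2.9, the step to enthalpy -0.3, the step to free energy +3.5 and the last step -0.6 kcal/mol to the first reaction's barrier less the second's; a plus raises the first reaction's barrier against the second's. The largest of the four parts is that of the step to free energy; in 42 of every 100 pairs of this kind (a hydrogen at the changing bonds in one reaction alone; both from two molecules to one) chosen as this one is, computed alike, in which one step leads at all, the same step leads; the parts of the step to free energy and of the last step have opposite signs. Going from enthalpy to free energy (harmonic, 1 atm) moves the first reaction's barrier by +14.3 and the second reaction's by +10.8 kcal/mol: the first reaction's step is the higher by 3.5 kcal/mol. The first reaction's step from enthalpy to free energy (harmonic, 1 atm), +14.3 kcal/mol, by its parts: +10.7 from translation, +5.6 from rotation, -2.0 kcal/mol from vibrations. Of the second reaction's step of +10.8 kcal/mol from enthalpy to free energy (harmonic, 1 atm), translation gives +10.4, rotation +3.9, the vibrations -3.5 kcal/mol. The gap between the two steps comes from the motion of whole molecules (translation and rotation), 2.0 kcal/mol, and, the same way, from the vibrations, 1.5 kcal/mol; in 82 of 100 pairs of this kind in which this step leads the larger of the two differences comes from the motion of whole molecules. In this pair, as in 67 of 100 of its kind, the lower zero-point step is that of the reaction with a hydrogen among the atoms whose bonds form or break; here every pair of the kind is counted, whichever step leads, and only the two zero-point steps are compared.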